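Which bonds have to be made and broken between the named atoms of `CC[S:6]([CH2:7][CH3:4])=[N:1]S(=O)(=O)c1cccc(Cl)c1>>[CH2:4]=[CH2:7].CC[S:6][NH:1]S(=O)(=O)c1cccc(Cl)c1`, and which molecules stand on its two sides?

The step drawn here, read from left to right, is a syn elimination of a sulfilimine over five centres, the nitrogen taking the beta hydrogen, giving an alkene and a sulfenamide.

One bond has to be made, H4-N1, and two have to be broken, H4-C4 and C7-S6. The five centres are N1, S6, C7, C4 and H4. The left side is a single molecule, the sulfilimine `CC[S:6]([CH2:7][CH3:4])=[N:1]S(=O)(=O)c1cccc(Cl)c1`. Its sulfur atom S6 carries two ethyl groups and is drawn with a double bond to N1, which has no hydrogen on this side. N1 carries a sulfonyl group, and the benzene ring on that group has a chlorine atom meta to the sulfonyl sulfur. One of the two ethyl groups is the reacting one: C7 is its methylene carbon, bonded to S6, and C4 is its methyl carbon, which holds H4 as one of three hydrogens. The right side has two molecules. One is ethene `[CH2:4]=[CH2:7]`, built from C4 and C7, in which C4-C7 rises to a double bond. The other is the sulfenamide `CC[S:6][NH:1]S(=O)(=O)c1cccc(Cl)c1`, in which N1 bears the former H4 and the sulfur-nitrogen bond is drawn single. S6 has three bonded neighbours on the left and two on the right. Neither side has a formal charge drawn on any atom.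

Both reaction energies are differences between the separate, relaxed molecules of the two sides, product side less reactant side; everything here is at B3LYP-D3(BJ)/def2-SVP in the gas phase, the geometries and harmonic frequencies too; the class is one in which one molecule becomes two. The correction of this step is -2.8 kcal/mol: its reaction energy is 2.3 kcal/mol in electronic energy and -0.5 kcal/mol with zero-point energy. Zero-point energy is what vibrations hold even at absolute zero, and the correction is its change from the reactant side to the product side; two molecules made from one have fewer vibrations together than the one had. Class aside, over 8,900 computed steps in which one molecule becomes two, none larger than 27 non-hydrogen atoms, the corrections have -3.7 kcal/mol as their median, and four in five of them lie from -5.0 kcal/mol to -2.4 kcal/mol; where no class is known, the rule by the count of molecules serves: take 3.7 kcal/mol off the electronic reaction energy and keep a margin of 1.3 kcal/mol. -2.6 kcal/mol is the median correction of 95 counted steps of this one class; four in five of them lie from -3.0 kcal/mol to -2.3 kcal/mol; this step lies inside that range. The reaction energy with zero-point energy of a further step of this class is estimated as its electronic reaction energy less 2.6 kcal/mol, the margin being 0.4 kcal/mol (how far that range reaches from its median: at least four in five of the counted steps stay within that margin); both margins are on the correction between the two kinds of energy, neither on the level's own error. This step by the count of molecules: -1.4 kcal/mol, against -0.5 kcal/mol from the calculation, a gap of 0.9 kcal/mol, inside the count's margin of 1.3 kcal/mol. With the class known, 2.3 kcal/mol less 2.6 kcal/mol comes to -0.3 kcal/mol, which leaves 0.2 kcal/mol to the computed -0.5 kcal/mol, inside the class's margin of 0.4 kcal/mol; on this step the class's rule is the closer of the two. On the same geometries the more reliable ωB97M-V/def2-TZVP gives this step an electronic reaction energy of +8.1 kcal/mol. With zero-point energy that makes +5.3 kcal/mol, which is uphill, not downhill.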